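In `FC(F)(F)[C:9](=[CH2:2])[CH2:3][O:4][C:5]#[N:7]>>FC(F)(F)[C:9]([CH2:2][N:7]=[C:5]=[O:4])=[CH2:3]`, N7-C2 has to be made and O4-C3 has to be broken. The reactant is a cyanate ester of an allylic alcohol. Its middle allyl carbon C9 bears a trifluoromethyl group and stands between two methylene carbons: C2, joined to C9 by a double bond, and C3, joined to C9 by a single bond. C3 bears O4, O4 bears C5, and C5 is triply bonded to the terminal nitrogen N7. The reacting atoms C2, C9, C3, O4, C5 and N7 form a ring of six atoms at the transition state. On the allyl side, C9-C2 drops to a single bond and C3-C9 rises to a double bond; C3 is now the methylene end of the alkene. On the cyanate side, C5-O4 rises to a double bond and N7-C5 drops to a double bond. The product is an isocyanate: C2 now bears N7, and C5 stands between N7 and O4 with a double bond to each.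

The numbers of 34 reactions of our own computing, each, as drawn, a [3,3]-sigmatropic rearrangement of an allylic cyanate or thiocyanate to an isocyanate or isothiocyanate, stand together on a card (a summary in numbers, counted over reactions of one class) of this reaction's class; without exception they start from an allyl cyanate. The card's reactions differ from one another in the group on the middle allyl carbon of the cyanate; in all else that is drawn they are alike. At ωB97M-V/def2-TZVP//B3LYP-D3(BJ)/def2-SVP in the gas phase, all energies are electronic; a barrier counts from the minimum at the reactant end of the path. The card's barriers: median 20.0 kcal/mol; eight in ten from 18.8 kcal/mol to 23.4 kcal/mol. The card's test on itself: each member is left out in turn and given the median of the others; the mean absolute error is 1.3 kcal/mol, and 79% of the estimates lie within two kcal/mol. For this reaction the estimate, the median of the other members, is 20.1 kcal/mol. The barrier that the calculation finds for this reaction is 19.4 kcal/mol. Against the card's middle eight tenths this barrier lies inside the span. The estimate missed by 0.7 kcal/mol, too high; that is smaller than the card's mean error of 1.3 kcal/mol. At the saddle point, in eight of ten of the card's reactions N7-C2 measures between 2.33 Å and 2.44 Å; the card's estimate is 2.41 Å, the calculated length 2.33 Å; in eight of ten of the card's reactions O4-C3 measures between 1.97 Å and 2.07 Å; the card's estimate is 2.02 Å, the calculated length 1.96 Å.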